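`CS[C:4](=[S:9])[O:8][c:3]1cccc(OC(C)=O)c1`

Notes to self on one step, starting from the drawing. In the reactant the central carbon C4 carries three groups: a methylthio group, the sulfur S9 as its double-bond partner, and the oxygen O8 on a single bond. O8 is the link from C4 to C3, a carbon of a six-membered benzene ring, and the ring's one other substituent, an acetoxy group, stands meta to C3. The step as drawn: `CS[C:4](=[S:9])[O:8][c:3]1cccc(OC(C)=O)c1>>CS[C:4]([S:9][c:3]1cccc(OC(C)=O)c1)=[O:8]`. As drawn, from left to right, this step is a 1,3 shift of an aryl group from oxygen to sulfur in O-aryl thiono compounds.

Reactant and product are isomers. The reactant is a thiocarbonyl compound with the aryl group on oxygen; the product is a carbonyl compound with the aryl group on sulfur, and its C4 bears O8 as the terminal atom. S9 is now the bridging atom, bonded to C4 on one side and to the ring on the other. On the product side the new bond is C3-S9. The bond that is gone is C3-O8: C3 passes from O8 to S9. O8-C4 rises to a double bond, and C4-S9 drops to a single bond. C3 bears no hydrogen on either side; its partners are two ring carbons and one chalcogen atom, oxygen on the left of the arrow and sulfur on the right. The methylthio sulfur stands on C4 in both molecules, which gives the product's C4 two sulfur neighbours and one oxygen neighbour, where the reactant's C4 has the same count with S9 as the double-bonded one.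

The two levels differ in how the energy is computed, not in the structures: the geometries are those of B3LYP-D3(BJ)/def2-SVP; each reaction energy is taken between the reactant and the product, each at its lowest located minimum; all energies are electronic energies in the gas phase. This step's reaction energy is -13.4 kcal/mol at M06-2X/def2-TZVP and -15.1 kcal/mol at ωB97M-V/def2-TZVP, a shift of -1.7 kcal/mol. Among the 253 steps counted for this class, the same change of level shifts the reaction energy by -1.2 kcal/mol in the median, by -1.5 kcal/mol to -1.1 kcal/mol in eight of ten; this step, one of those counted, lies under that span. For a further step in this class, take 1.2 kcal/mol off its reaction energy at M06-2X/def2-TZVP to estimate the one at ωB97M-V/def2-TZVP, allowing 0.3 kcal/mol, as far as that span reaches from the median; such a margin covers the move from one level to the other and says nothing of the error left at the second. This step by the rule: -13.4 kcal/mol less 1.2 kcal/mol comes to -14.6 kcal/mol; the calculation at ωB97M-V/def2-TZVP has -15.1 kcal/mol; the difference, 0.5 kcal/mol, is outside the margin; the rule aside, 1.7 kcal/mol separates the value at M06-2X/def2-TZVP from the value at ωB97M-V/def2-TZVP.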